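Look at the one thing that differs between these two reactions. In the first, `Cl/[CH:6]=[CH:4]/[CH:5]=[CH2:3].CN(C)C(=O)C[CH:8]=[O:2]>>CN(C)C(=O)C[C@H:8]1[C@@H:6](Cl)[CH:4]=[CH:5][CH2:3][O:2]1`, the aldehyde `CN(C)C(=O)CC=O` carries a dimethylcarbamoyl group. In the second, the aldehyde `O=CCc1cccnc1` carries a 3-pyridyl group in that same place, and the diene `C=C/C=C/Cl` stays as it was.

Where does the changed group sit, then? It sits on the methylene carbon bonded to C8. Now read the reaction itself. Two bonds form, C6-C8 and C3-O2, and a six-membered ring closes, while C8-O2, C3-C5 and C4-C6 drop to single bonds and C4-C5 rises to a double bond. So the methylene carbon stands next to a reacting atom, and the group itself touches no reacting atom at all.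

You have some open questions here. What does a change in that position do to the barrier? Do the two forming bonds at the transition state respond to it? And where does each step end?

Take the barrier. For the energies, unless the sentence names something else, read every energy as electronic energy at ωB97M-V/def2-TZVP on geometries from B3LYP-D3(BJ)/def2-SVP in the gas phase and every barrier as measured from the separated molecules. From the dimethylcarbamoyl member to the 3-pyridyl member the barrier in electronic energy above the separated molecules at ωB97M-V/def2-TZVP//B3LYP-D3(BJ)/def2-SVP in the gas phase goes down by 2.3 kcal/mol, from 25.4 kcal/mol to 23.1 kcal/mol.

Now you look inside each transition state, where in both members the reacting atoms form a ring of six atoms, endo. By bond order is meant the Wiberg bond order in the IAO basis, at B3LYP-D3(BJ)/def2-SVP. Ask about C6-C8, the bond at C8, beside the methylene that holds the group. Then ask about C3-O2, at the oxygen of that same carbonyl. How long is each, how far have they come, and how evenly? The two members are about the same in the C6-C8 distance, the C3-O2 distance, the mean share of their change in bond order that the two forming bonds have made and the synchronicity, all at the transition state.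

And where on the path does the saddle point stand? The transition state is central in both members.

Where does the step lead? It ends at the ring `CN(C)C(=O)C[C@@H]1OCC=C[C@@H]1Cl` in one member and at the ring `Cl[C@H]1C=CCO[C@H]1Cc1cccnc1` in the other, and the reaction energy in electronic energy between the separate, relaxed molecules of the two sides at ωB97M-V/def2-TZVP//B3LYP-D3(BJ)/def2-SVP in the gas phase for the dimethylcarbamoyl member, -30.5 kcal/mol, is lower than that for the 3-pyridyl member, -29.4 kcal/mol.

And at the geometry's own level? Set beside the change you have already read, the barrier in electronic energy above the separated molecules at B3LYP-D3(BJ)/def2-SVP in the gas phase for the 3-pyridyl member, 16.0 kcal/mol, is lower than that for the dimethylcarbamoyl member, 19.4 kcal/mol.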